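Question: for the cycloaddition `CC[C:4]#[N+:9][CH2-:3].C[C:1]([N+](=O)[O-])=[CH2:8]>>CC[C:4]1=[N:9][CH2:3][CH2:8][C@@:1]1(C)[N+](=O)[O-]`, how high is the barrier, how long are the two forming bonds at the transition state, and where on the path does that transition state lie?

The forecaster could see the drawn structures, the list of bonds that change, and the level and medium asked for; it could see no energy, no optimised geometry and no bond order. To fix the names, partner A is `[CH2-:3][N+:9]#[C:4]CC`, which bears C3, C4 and N9, and partner B is `[CH2:8]=[C:1](C)[N+](=O)[O-]`, which bears C1 and C8. As drawn, C3 is a methylene carbon with a formal negative charge, joined to the positively charged N9, which is triply bonded to C4; C4 carries an ethyl group. In the other molecule C8 is an unsubstituted methylene end, and C1 carries a methyl group and a nitro group. The bond C4-C1 forms and the bond C3-C8 forms, so a ring closes. The product is a five-membered ring in which the carbon bearing the methyl and nitro groups has four non-hydrogen neighbours.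

The forecaster reasoned that the carbanionic end of the dipole would be a strong nucleophile and that the nitro-bearing alkene would be a strong acceptor. From that pairing it expected a low barrier above the encounter complex. The forecaster thought the orbital coefficients would be lopsided, so it expected the two new bonds to differ clearly in length at the saddle point. The contact of C3 with the open methylene C8 was expected to be the short one. The contact of C4 with the fully substituted C1 was expected to be the long one. The forecaster argued that a strongly exergonic addition of this kind should reach its saddle point early.

Geometry comes before energy. The optimised saddle point has a single imaginary frequency of 214i cm-1, and the path runs in one stage. In that structure one finds C4-C1 measuring 2.55 Å at the transition state, against C4-C1 measuring 1.55 Å at the product end of the path. On this distance, the blind forecast of 2.90 Å for C4-C1 at the transition state was 0.35 Å too long. The other contact appears as C3-C8 measuring 2.49 Å, to be set beside C3-C8 measuring 1.54 Å at the product end of the path. The blind forecast of 2.20 Å for C3-C8 at the transition state was 0.29 Å too short.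

How far have the bonds come? A convention is needed here: by bond order is meant the Wiberg bond order in the IAO basis, by charge the IAO charge, at B3LYP-D3(BJ)/def2-SVP. By that count C4-C1 has covered 12% of the way to its product bond order at the transition state, and C3-C8 has covered 23% of the way to its product bond order. The calculation adds that on average the two forming bonds stand at 18% of their change in bond order. Concerning the place of the saddle point on the path, the blind forecast that the transition state would be early holds: the transition state is early.

Next the flow of electrons between the two molecules: partner A has given up 0.23 e of charge at the transition state, and partner B has taken up 0.23 e of charge at the transition state.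

Now the energies, with their convention stated once: what follows is free energy (harmonic, 1 M) at ωB97X-D/def2-TZVP on geometries from B3LYP-D3(BJ)/def2-SVP in the gas phase wherever nothing else is named, with each barrier counted from the complex of the two partners. The ring closure comes with a reaction energy of -62.5 kcal/mol in free energy (harmonic, 1 M) between the minima at the two ends of the path at ωB97X-D/def2-TZVP//B3LYP-D3(BJ)/def2-SVP in the gas phase. Split into its parts, the 9.9 kcal/mol of electronic energy to distort partner A, the 3.1 kcal/mol of electronic energy to distort partner B and the electronic interaction energy of -18.6 kcal/mol between them add up to the barrier of -5.6 kcal/mol in electronic energy above the separated molecules at B3LYP-D3(BJ)/def2-SVP in the gas phase. The climb that the question asks for is a barrier in free energy (harmonic, 1 M) above the complex of the two partners at ωB97X-D/def2-TZVP//B3LYP-D3(BJ)/def2-SVP in the gas phase that comes to 7.5 kcal/mol. Set against this value, the blind forecast of 9.0 kcal/mol for the barrier in free energy (harmonic, 1 M) above the complex of the two partners at ωB97X-D/def2-TZVP//B3LYP-D3(BJ)/def2-SVP in the gas phase was 1.5 kcal/mol too high, which counts as a hit.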